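Begin with me at the reactant end of the path, before any bond has started to change: `N#Cc1ccc(/[CH:2]=[CH:8]/[CH:9]=[CH:4]\[CH:5]=[CH2:7])cc1>>N#Cc1ccc([C@@H:2]2[CH2:7][CH:5]=[CH:4][CH:9]=[CH:8]2)cc1`. What do you have on the left? An open chain of six carbons, running C2, C8, C9, C4, C5, C7, with double and single bonds in strict alternation. The double bonds are C8-C2, C4-C9 and C7-C5; the two single bonds between them are C9-C8 and C5-C4. As drawn, the chain is cis across C4-C9 and trans across C8-C2.

And on the right? A six-membered ring, whose atoms run C2, C7, C5, C4, C9, C8 and back to C2. It is a cyclohexadiene, with its two double bonds at C5-C4 and C9-C8. C7 is now a ring methylene, and C2 is a saturated ring carbon with four different neighbours, drawn as one mirror form.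

As drawn, from left to right, this step is a 6 pi electrocyclic ring closure.

Which bonds have to change to take you from left to right? Walk round the six carbons. C7-C2 is the new bond, joining the two ends of the chain. No bond breaks. C8-C2 drops to a single bond. C7-C5 drops to a single bond. C4-C9 drops to a single bond. C9-C8 rises to a double bond, and C5-C4 rises to a double bond. Count them up: three double bonds on the left, two double bonds and one new ring bond on the right.

What do the reacting atoms carry? Take the two ends of the chain, where the new bond closes. C7 is a bare methylene end, with two hydrogens on it on both sides of the arrow. C2 carries one hydrogen and an aryl group: a benzene ring joined directly to C2, with a cyano group at the ring position opposite that join. The four inner carbons, C8, C9, C4 and C5, each carry one hydrogen, on the left and on the right alike. The aryl group passes through the step as drawn, and the cyano group stands on it, at the far side of the benzene ring from C2.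

How far a bond has come means the share that it has made of its change in Wiberg bond order between the path's two ends; energies are electronic, at B3LYP-D3(BJ)/def2-SVP, in the gas phase, counted from the minimum at the reactant end of the path. The barrier comes to 18.8 kcal/mol, the reaction energy to -19.1 kcal/mol. The saddle point has C7-C2 at 2.28 Å (bond order 0.39). At the saddle point the forming bond has come 39% of its way; its class, 174 steps computed alike, has a median of 40%, with eight of ten from 37% to 41%: this step lies inside that span. These steps split at their median reaction energy, -22.7 kcal/mol: the more downhill half has its saddle points at a median of 41%, the other half at 39%: 2 points apart, the more downhill half the further along, but step by step the tie is weak (a correlation of -0.45 between reaction energy and progress; short of -0.50): in this class the two halves do not part clearly; this step is of the less downhill half. Three classes computed alike, in the order of their median reaction energies, each with that median and with the median of how far the bonds have come at its saddle points: an addition of a singlet carbene to an alkyne (a cyclopropene forms), 45 steps: -66.8 kcal/mol, 26%; this step's class, 174 steps: -22.7 kcal/mol, 40%; a cheletropic loss of sulfur dioxide from a 3-sulfolene to a diene, 408 steps: +1.1 kcal/mol, 54%. Eight of ten or more of the steps of this step's class keep within 3 points of its median; allow for as much on a next step of the class. At the more reliable ωB97M-V/def2-TZVP the median reaction energy for the cheletropic loss of sulfur dioxide from a 3-sulfolene to a diene would be about +14 kcal/mol in place of +1.1 kcal/mol.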